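The bonds at stake carry their atom labels in the reaction `C=CC[N+:3](=[CH2:9])[O-:8].COC(=O)O[CH:1]=[CH2:6]>>C=CC[N:3]1[CH2:9][CH2:6][C@H:1](OC(=O)OC)[O:8]1`: C9-C6 and O8-C1 form, C9-N3 drops to a single bond and C6-C1 drops to a single bond. The step drawn here, read from left to right, is a 1,3-dipolar cycloaddition of a nitrone to an alkene. The nitrone `C=CC[N+:3](=[CH2:9])[O-:8]` is built around N3, which carries a positive formal charge. N3 is double-bonded to C9, a methylene carbon, singly bonded to O8, which carries a negative formal charge, and singly bonded to the methylene carbon of an allyl group. The terminal carbon-carbon double bond of that allyl group stands apart from the labelled atoms and is drawn unchanged on both sides of the arrow. The alkene `[CH2:6]=[CH:1]OC(=O)OC` has C6 and C1 in its double bond. C6 is its methylene end and bears two hydrogens. C1 bears one hydrogen and an oxygen atom, and this oxygen links C1 to the carbonyl carbon of a methyl carbonate group. The two molecules meet by two pairings: the methylene carbon C9 of the nitrone with the methylene end C6 of the alkene, and the negatively charged oxygen O8 with the oxygen-bearing carbon C1. The product `C=CC[N:3]1[CH2:9][CH2:6][C@H:1](OC(=O)OC)[O:8]1` is a neutral molecule with no formal charges. Its new feature is a saturated ring of five atoms that runs N3, C9, C6, C1, O8. N3 now bears the allyl group as its substituent outside the ring, and C1 is a stereocentre that bears the carbonate oxygen and one hydrogen. On geometries from B3LYP-D3(BJ)/def2-SVP throughout: electronic energies in the gas phase, with barriers from the separated molecules. This step's barrier is 5.6 kcal/mol at B3LYP-D3(BJ)/def2-SVP and 11.6 kcal/mol at B3LYP-D3(BJ)/def2-TZVP: it moves by +6.0 kcal/mol. Over 299 steps of the class, computed alike, that change has a median of +5.5 kcal/mol; its middle eight tenths run from +4.3 kcal/mol to +6.6 kcal/mol: this step lies inside that span. What to allow for on a next step of this class computed alike: 1.2 kcal/mol around the barrier at B3LYP-D3(BJ)/def2-SVP with the class's median added, as in eight of ten or more of these steps. For this step too the sum came within the allowance: 11.1 kcal/mol, 0.5 kcal/mol from its barrier at B3LYP-D3(BJ)/def2-TZVP.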